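Look at the two molecules before anything else. The diene `F[C:8]([CH:4]=[CH2:3])=[CH2:5]` carries a fluorine on C8, an inner carbon of its four-carbon chain, while both ends, C3 and C5, are plain methylene groups. Its partner `CC(=O)/[CH:1]=[CH:7]/Cl` has an acetyl group on C1 and a chlorine on C7, on opposite sides of the double bond. What has to happen to reach `CC(=O)[C@H:1]1[CH2:5][C:8](F)=[CH:4][CH2:3][C@@H:7]1Cl`? C3-C7 forms and C5-C1 forms. C3-C4, C8-C5 and C7-C1 each drop to a single bond, and C4-C8 rises to a double bond. You can also read off which end meets which: the methylene next to the fluorinated carbon goes to the carbon bearing the acetyl group. At the saddle point the reacting atoms form a ring of six atoms, in the endo arrangement, with the diene s-cis.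

Now you ask the obvious thing: how high is the barrier? Stop there for a moment, and ask a second question: the barrier in which sense? A convention comes before any value: unless something else is named, an energy here is an electronic energy at ωB97M-V/def2-TZVP on geometries from B3LYP-D3(BJ)/def2-SVP in the gas phase, and a barrier is counted from the separated molecules. Under that convention the calculation finds an 18.2 kcal/mol barrier in electronic energy above the separated molecules at ωB97M-V/def2-TZVP//B3LYP-D3(BJ)/def2-SVP in the gas phase.

What do you get when you keep the geometries and change only the level? Set side by side, the barrier in electronic energy above the separated molecules in the gas phase, always with the saddle point and the minima on both sides as optimised at B3LYP-D3(BJ)/def2-SVP, comes to 11.6 kcal/mol at B3LYP-D3(BJ)/def2-SVP, 15.7 kcal/mol at B3LYP-D3(BJ)/def2-TZVP, 17.5 kcal/mol at M06-2X/def2-TZVP, 17.8 kcal/mol at ωB97X-D/6-311+G(d,p) and 18.2 kcal/mol at ωB97M-V/def2-TZVP. You can also take these values one at a time, each as a shift. To begin, going from B3LYP-D3(BJ)/def2-SVP to B3LYP-D3(BJ)/def2-TZVP//B3LYP-D3(BJ)/def2-SVP, in electronic energy in the gas phase, raises the barrier, counted from the separated molecules, by 4.2 kcal/mol. Next, going from B3LYP-D3(BJ)/def2-SVP to M06-2X/def2-TZVP//B3LYP-D3(BJ)/def2-SVP, in electronic energy in the gas phase, raises the barrier, counted from the separated molecules, by 5.9 kcal/mol. For the one after that, going from B3LYP-D3(BJ)/def2-SVP to ωB97X-D/6-311+G(d,p)//B3LYP-D3(BJ)/def2-SVP, in electronic energy in the gas phase, raises the barrier, counted from the separated molecules, by 6.2 kcal/mol.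

And what does a surrounding medium do? Take toluene: going from the gas phase to a conductor-like polarizable continuum model of toluene at B3LYP-D3(BJ)/def2-SVP, in electronic energy, moves the barrier, counted from the separated molecules, by 0.1 kcal/mol, which counts as about the same. With the other model of it, going from the gas phase to the SMD (solvation model based on density) continuum model of toluene at B3LYP-D3(BJ)/def2-SVP, in electronic energy, moves the barrier, counted from the separated molecules, by 0.1 kcal/mol, which counts as about the same. Then acetonitrile: going from the gas phase to a conductor-like polarizable continuum model of acetonitrile at B3LYP-D3(BJ)/def2-SVP, in electronic energy, moves the barrier, counted from the separated molecules, by 0.2 kcal/mol, which counts as about the same. Finally, going from the gas phase to the SMD (solvation model based on density) continuum model of acetonitrile at B3LYP-D3(BJ)/def2-SVP, in electronic energy, moves the barrier, counted from the separated molecules, by 0.4 kcal/mol, which counts as about the same.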